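`CC(C)[C:8]#[N+:4][O-:2].COC[CH:3]=[CH2:9]`

Two new bonds have to form, one at C8 and one at O2. C8-N4 goes from the triple bond drawn in the reactant to the double bond drawn in the product, and C3-C9 drops to a single bond. The reaction joins `CC(C)[C:8]#[N+:4][O-:2]`, which brings the three-atom chain C8, N4 and O2 with the isopropyl group on C8, to `COC[CH:3]=[CH2:9]`, which brings the alkene carbons C3 and C9 with the methoxymethyl group on C3.

The fork lies in which alkene carbon meets which end of that chain. On the substituted carbon at carbon path, C8-C3 and O2-C9 form: `CC(C)[C:8]#[N+:4][O-:2].COC[CH:3]=[CH2:9]>>COC[C@@H:3]1[C:8](C(C)C)=[N:4][O:2][CH2:9]1`. The product `COC[C@H:3]1[CH2:9][O:2][N:4]=[C:8]1C(C)C` carries the methoxymethyl group on the ring carbon joined to C8. On the substituted carbon at oxygen path, C8-C9 and O2-C3 form: `CC(C)[C:8]#[N+:4][O-:2].COC[CH:3]=[CH2:9]>>COC[C@H:3]1[O:2][N:4]=[C:8](C(C)C)[CH2:9]1`. The product `COC[C@@H:3]1[CH2:9][C:8](C(C)C)=[N:4][O:2]1` carries that group on the ring carbon joined to O2. Each product is a five-membered ring of C3, C9, O2, N4 and C8. At each transition state, likewise, the reacting atoms form a ring of five atoms. The bonds that change order are the same on both paths: C8-N4, C3-C9 and N4-O2, though N4-O2 is drawn as a single bond on both sides and changes only in its computed order. The two paths part only in the pairing of the ends.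

By bond order is meant the Wiberg bond order in the IAO basis, at B3LYP-D3(BJ)/def2-SVP. Three questions stand open. How far has each new bond come at each transition state? How high is each barrier, and does the calculation separate the two? What differs between the two transition states?

Take the substituted carbon at carbon path. At its saddle point, C8-C3 stands at 32% of its change in bond order at the transition state of the substituted carbon at carbon path, and O2-C9 stands at 27% of its change in bond order. The substituted carbon at oxygen path brings the opposite pairing of ends: C8-C9 stands at 30% of its change in bond order at the transition state of the substituted carbon at oxygen path, and O2-C3 stands at 23% of its change in bond order.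

The heights of the two saddle points are the next question, and what follows is electronic energy at ωB97M-V/def2-TZVP on geometries from B3LYP-D3(BJ)/def2-SVP in the gas phase wherever nothing else is named, with each barrier counted from the separated molecules. For the two paths, the calculation finds that the barrier in electronic energy above the separated molecules at ωB97M-V/def2-TZVP//B3LYP-D3(BJ)/def2-SVP in the gas phase on the substituted carbon at oxygen path, 12.7 kcal/mol, and that on the substituted carbon at carbon path, 12.6 kcal/mol, are about the same. Set side by side, the barrier in electronic energy above the separated molecules at ωB97M-V/def2-TZVP//B3LYP-D3(BJ)/def2-SVP in the gas phase of the substituted carbon at carbon path and that of the substituted carbon at oxygen path lie 0.1 kcal/mol apart, which counts as about the same. As the verdict on the fork, the substituted carbon at carbon path and the substituted carbon at oxygen path lie too close to name a winner.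

What, then, can be said of the two transition states themselves? Their place along the reaction coordinate comes from the optimised structures: the transition state is early in both paths. And how do the two paths compare in the bond change made by that point? In the calculation, the mean share of their change in bond order that the two forming bonds have made at the transition state of the substituted carbon at oxygen path, 26%, and that at the transition state of the substituted carbon at carbon path, 29%, are about the same. How evenly do the two forming bonds share that change on each path? The measure for this is synchronicity, and the synchronicity at the transition state of the substituted carbon at oxygen path, 0.86, is smaller than that at the transition state of the substituted carbon at carbon path, 0.92.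

Turning from the saddle points to the two ring products, the reaction energy in electronic energy between the separate, relaxed molecules of the two sides at ωB97M-V/def2-TZVP//B3LYP-D3(BJ)/def2-SVP in the gas phase on the substituted carbon at carbon path, -49.1 kcal/mol, is higher than that on the substituted carbon at oxygen path, -51.7 kcal/mol. Then comes the same pair of barriers from the method behind the geometries: the barrier in electronic energy above the separated molecules at B3LYP-D3(BJ)/def2-SVP in the gas phase on the substituted carbon at oxygen path, 8.1 kcal/mol, and that on the substituted carbon at carbon path, 7.4 kcal/mol, are about the same.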